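`C[C:2]1=[N+:9]([O-:5])CCC1.C[C:4]#[C:6]CO>>C[C@@:2]12CCC[N:9]1[O:5][C:4](C)=[C:6]2CO`

`C[C:2]1=[N+:9]([O-:5])CCC1.CC[C:6]#[C:4]C>>CC[C:6]1=[C:4](C)[O:5][N:9]2CCC[C@@:2]21C`

As drawn, from left to right, either reaction is a 1,3-dipolar cycloaddition of a nitrone to an alkyne.

The single change between the two structures lies on C6 of the alkyne: the hydroxymethyl member carries a hydroxymethyl group there, the ethyl member an ethyl group. Everything else in the drawings is shared. The nitrone is cyclic, with a five-membered ring made of C2, N9 and three methylene carbons. C2 bears a methyl group and is double-bonded to N9, which carries a positive formal charge and is joined to the negatively charged O5. In each alkyne, C4 bears a methyl group and is triply bonded to C6. Two bonds form, C2-C6 and O5-C4, and no bond breaks. C2-N9 drops to a single bond, and the triple bond C6-C4 becomes a double bond. The changed group stands directly on C6, an atom of a new bond; the hydroxyl oxygen of the hydroxymethyl member is one carbon removed from C6. Each product is bicyclic: a new five-membered ring of C2, C6, C4, O5 and N9 is fused to the nitrone's ring along C2-N9. In it, C2 is a stereocentre with four carbon and nitrogen neighbours, one of them its methyl group.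

A barrier means, for both members, the height above the separated molecules; the barriers are given in electronic energy, in the gas phase; the energies at both levels rest on the geometries optimised at B3LYP-D3(BJ)/def2-SVP; two barriers that lie 1.0 kcal/mol or less apart count as too close to call.

At B3LYP-D3(BJ)/def2-SVP the calculation gives 7.7 kcal/mol for the hydroxymethyl member and 11.5 kcal/mol for the ethyl member; between the two lies a gap of 3.8 kcal/mol, the hydroxymethyl member being the lower.

The barriers at B3LYP-D3(BJ)/def2-TZVP are 14.4 kcal/mol for the hydroxymethyl member and 16.6 kcal/mol for the ethyl member; the gap is 2.2 kcal/mol, and the lower barrier is the hydroxymethyl member's.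

Going from B3LYP-D3(BJ)/def2-SVP to B3LYP-D3(BJ)/def2-TZVP, the barrier of the hydroxymethyl member moves by +6.7 kcal/mol, that of the ethyl member by +5.1 kcal/mol; the gap, the ethyl member's barrier less the hydroxymethyl member's, goes from +3.8 kcal/mol to +2.2 kcal/mol: a move of 1.6 kcal/mol.

Among 438 counted pairs that 420 reactions of the class form, by size, the median move is 4.9 kcal/mol for a barrier and 0.4 kcal/mol for a gap, and eight gaps of ten move by 0.8 kcal/mol or less; the order that is called at B3LYP-D3(BJ)/def2-SVP, in 285 pairs, stands at B3LYP-D3(BJ)/def2-TZVP in 253, is turned round in none and is too close to call in 32; this pair is one of those counted.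

If a further pair of this class is in question, the gap at B3LYP-D3(BJ)/def2-TZVP is usually found within 0.8 kcal/mol of the gap at B3LYP-D3(BJ)/def2-SVP; against a gap's 0.4 kcal/mol, a barrier's own median move is 4.9 kcal/mol: twice as much or more; the 0.8 kcal/mol comes from the spread of the gaps' moves and says nothing of the error of either level.

For this pair the gap's move is 1.6 kcal/mol: beyond the 0.8 kcal/mol that covers eight cases of ten; the hydroxymethyl member has the lower barrier at B3LYP-D3(BJ)/def2-SVP and at B3LYP-D3(BJ)/def2-TZVP alike: the order holds.

How often such an estimate holds was counted on some computed cases of the class; for further cases it may hold less often.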